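What happens when this substrate meets furan, and how large is the barrier?

Let us begin with the drawing: `Oc1c2C=CC(C)(Oc2ccc1C(/[CH:4]=[CH:3]/c1cc2c(cccc2)nc1)=O)C.o1[cH:8][cH:1][cH:2][cH:5]1>>O=C([C@H:4]1[C@@H:3]([C@@H:5]2O[C@H:8]1[CH:1]=[CH:2]2)c1cc2ccccc2nc1)c1ccc2OC(C)(C=Cc2c1O)C`

In the substrate, C3 and C4 are the two alkene carbons. C4 carries the ketone carbonyl, and C3 carries a quinoline ring. The ketone's other side is a benzene ring, with a hydroxyl group on the ring carbon next to the one bearing the carbonyl. In the furan, C5 and C8 are the carbons bonded to the ring oxygen, and C2 and C1 lie between them.

Comparing the two sides, C3-C5 and C4-C8 are new bonds. C4-C3 falls to a single bond, C5-C2 turns into a single bond, C1-C8 drops to a single bond, and C2-C1 rises to a double bond. In the product, the furan oxygen bridges C5 and C8.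

This is a Diels-Alder reaction.

The forecaster was given the structures, the changing bonds, the method and the questions, but no number. The forecaster reasoned that furan would be a poor diene because the reaction would sacrifice the stabilisation of its ring. It reasoned that the quinoline ring would lose its conjugation with the alkene. The forecaster argued that the neighbouring hydroxyl group would make the ketone more electron-poor and would work against that cost. For the geometry, the forecaster reasoned that polarisation by the carbonyl group would make C3 the electrophilic end of the alkene. It expected C5 to attack there first, with C4-C8 clearly the longer of the two new bonds at the transition state. The neural network potential OrbMol v2 yielded energies and coordinates. The potential mimics ωB97M-V/def2-TZVPD. A small network trained on like steps at the potential's target DFT level corrected both geometries and energies.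

Now let us look at that saddle point. The optimised structure shows lengths of 2.02 Å for C3-C5 and 2.20 Å for C4-C8 at the saddle. The guess of 2.05 Å for C3-C5 was 0.03 Å too long. On the bond at C8, the guess of 2.50 Å for C4-C8 proved 0.30 Å too long.

How far have the bonds changed? GFN2-xTB gave charges and Wiberg bond orders. The two new bonds appear as C3-C5 with a bond order of 0.43 at the saddle point and C4-C8 with a bond order of 0.32. The substrate's alkene shows C4-C3 with a bond order of 1.36. Inside the furan ring, the computation shows C5-C2 with a bond order of 1.28, C2-C1 with a bond order of 1.56 and C1-C8 with a bond order of 1.32.

That brings us to your second question, the height.

Gas-phase electronic energy is meant, counted from the separate molecules.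

The climb comes out as an 18.4 kcal/mol barrier. The blind guess of 19.0 kcal/mol for the barrier came out 0.6 kcal/mol too high. One starting conformer stands behind the barrier.

And the product side? For the whole step, the calculation finds an energy change of -11.7 kcal/mol between the separated, relaxed molecules of both sides. The carbonyl group on the alkene lies under the diene (endo), and the other approach is not told here.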